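The drawing `FC(F)[C@@H:3]1[CH:8]=[CH:5][CH2:6][CH:4]=[CH:10]1>>FC(F)[c:3]1[cH:8][cH:5][cH:6][cH:4][cH:10]1.[H][H]` places a difluoromethyl group on C3, and C3 also bears H3.

As drawn, from left to right, this step is a loss of dihydrogen from a cyclohexa-1,4-diene to an arene.

The other reacting carbon, C6, is a ring methylene carbon that bears H6 and one further hydrogen. Two ring carbons separate C3 from C6 on either path round the ring: C8 and C5 on one side, C10 and C4 on the other. Each of these four carbons bears one hydrogen, and C8-C5 and C4-C10 are drawn as double bonds on the left. The right side holds two molecules: the arene, a benzene ring carrying the difluoromethyl group on C3, and dihydrogen. The one new bond is H3-H6, between the two hydrogens that the ring gives up. Gone are C3-H3 and C6-H6. In the arene, C3 bears the difluoromethyl group as its one substituent and C6 bears one hydrogen. The ring bonds C3-C8, C3-C10, C5-C6 and C6-C4, single on the left, gain double-bond character.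

The comparison is of electronic energies in the gas phase; the two levels differ in how the energy is computed, not in the structures: the geometries are those of B3LYP-D3(BJ)/def2-SVP; reaction energies are differences between the separate, relaxed molecules of the two sides. This step's reaction energy is -0.4 kcal/mol at B3LYP-D3(BJ)/def2-SVP and 2.7 kcal/mol at ωB97M-V/def2-TZVP; the shift is +3.1 kcal/mol; the reaction energy's sign turns between the two levels. In this class, with 117 steps counted, shifts run from +2.3 kcal/mol to +3.5 kcal/mol in eight cases of ten, with a median of +2.7 kcal/mol; this step is among those counted and lies inside that span. Given a further step of the class, add 2.7 kcal/mol to the value at B3LYP-D3(BJ)/def2-SVP, and the result estimates that step's reaction energy at ωB97M-V/def2-TZVP, with a margin of 0.8 kcal/mol, that span's farthest reach from its median; the margin is on the shift between the two levels alone, not on how accurate either level is. Applied to this step, the rule turns -0.4 kcal/mol into 2.3 kcal/mol (plus 2.7 kcal/mol); at ωB97M-V/def2-TZVP the calculation gives 2.7 kcal/mol; the difference, 0.4 kcal/mol, is inside the margin.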